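The bonds that have to change stand in `COC[C@@H:9]1[CH2:1][CH:7]=[N:6]1>>COC/[CH:9]=[N:6]/[CH:7]=[CH2:1]`: C1-C9 breaks, C1-C7 rises to a double bond, N6-C9 rises to a double bond, and C7-N6 drops to a single bond. The step drawn here, read from left to right, is a four-electron ring opening of a 1-azetine. The reactant `COC[C@@H]1CC=N1` holds a four-membered ring, and the product `C=C/N=C/COC` holds none. How high is the saddle point on the way from one to the other? And what does the barrier of this step mean, once the kind of energy and the starting point of the count have been chosen? What follows is electronic energy at ωB97M-V/def2-TZVP on geometries from B3LYP-D3(BJ)/def2-SVP in the gas phase wherever nothing else is named, with each barrier counted from the reactant at its lowest located minimum. The opening faces a barrier in electronic energy above the reactant at its lowest located minimum at ωB97M-V/def2-TZVP//B3LYP-D3(BJ)/def2-SVP in the gas phase that comes to 35.0 kcal/mol. With zero-point energy the step has a barrier in electronic energy with zero-point energy above the reactant at its lowest located minimum at ωB97M-V/def2-TZVP//B3LYP-D3(BJ)/def2-SVP in the gas phase that comes to 33.1 kcal/mol. In enthalpy the step shows a barrier in enthalpy above the reactant at its lowest located minimum at ωB97M-V/def2-TZVP//B3LYP-D3(BJ)/def2-SVP in the gas phase that comes to 33.2 kcal/mol. The saddle point, taken in free energy with harmonic modes, shows a barrier in free energy (harmonic, 1 atm) above the reactant at its lowest located minimum at ωB97M-V/def2-TZVP//B3LYP-D3(BJ)/def2-SVP in the gas phase that comes to 32.7 kcal/mol. With the low modes treated after Grimme, the step has a barrier in free energy (low modes after Grimme, 1 atm) above the reactant at its lowest located minimum at ωB97M-V/def2-TZVP//B3LYP-D3(BJ)/def2-SVP in the gas phase that comes to 33.0 kcal/mol. The standard state of a free energy for a dissolved species is the reference concentration at which every species is taken to stand. Against that reference the harmonic treatment gives a barrier in free energy (harmonic, 1 M) above the reactant at its lowest located minimum at ωB97M-V/def2-TZVP//B3LYP-D3(BJ)/def2-SVP in the gas phase that comes to 32.7 kcal/mol. The Grimme treatment gives a barrier in free energy (low modes after Grimme, 1 M) above the reactant at its lowest located minimum at ωB97M-V/def2-TZVP//B3LYP-D3(BJ)/def2-SVP in the gas phase that comes to 33.0 kcal/mol. From where is each of these barriers counted? Each starts at the reactant at its lowest located minimum. The minimum at which the path itself begins is a starting point of its own, and from there the calculation finds a barrier in electronic energy above the minimum at the reactant end of the path at ωB97M-V/def2-TZVP//B3LYP-D3(BJ)/def2-SVP in the gas phase that comes to 33.8 kcal/mol. Where does the step lead? The opening has a reaction energy of -4.3 kcal/mol in electronic energy between the minima at the two ends of the path at ωB97M-V/def2-TZVP//B3LYP-D3(BJ)/def2-SVP in the gas phase. The step also shows a reaction energy of -8.2 kcal/mol in electronic energy between the minima at the two ends of the path at B3LYP-D3(BJ)/def2-SVP in the gas phase.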